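`N#CC[N:9]=[N+:3]=[N-:4].CS(=O)(=O)[C:8](C)=[CH2:7]`

Look first at what is drawn, before any number. On one side you have the azide `N#CC[N:9]=[N+:3]=[N-:4]`, with a cyanomethyl group on N9. On the other you have an alkene with a bare methylene end at C7 and two groups on C8. In the methylsulfonyl member the alkene is `[CH2:7]=[C:8](C)S(C)(=O)=O`, and in the methyl member it is `[CH2:7]=[C:8](C)C`. Both alkenes carry one methyl group on C8, and the second group on C8 is the one that varies. Where does the change sit, then? Directly on an atom that gains a bond. Two bonds form, N9-C7 and N4-C8, and the reacting atoms close a ring of five atoms.

What would you expect from these structures alone? The forecaster reasoned that the azide would react best with an electron-poor alkene. It reasoned that two methyl groups on C8 would do little to lower the alkene's empty orbital. The forecaster argued that a methylsulfonyl group would lower that orbital substantially. The forecaster thought that this group would also polarize the double bond and make C7 the electrophilic site for N9. The forecaster expected the methylsulfonyl member to have the lower barrier, and it expected a definite gap between the two.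

Unless something else is named, an energy here is an electronic energy at ωB97M-V/def2-TZVP on geometries from B3LYP-D3(BJ)/def2-SVP in the gas phase, and a barrier is counted from the separated molecules. On the direction, the blind forecast that the methylsulfonyl member would have the lower barrier holds: the barrier in electronic energy above the separated molecules at ωB97M-V/def2-TZVP//B3LYP-D3(BJ)/def2-SVP in the gas phase for the methyl member, 19.4 kcal/mol, is higher than that for the methylsulfonyl member, 17.1 kcal/mol. The size of the gap comes next: the blind forecast of 5.0 kcal/mol for the gap by which the methylsulfonyl member would lie below the other, both barriers taken in electronic energy above the separated molecules at ωB97M-V/def2-TZVP//B3LYP-D3(BJ)/def2-SVP in the gas phase, came out 2.7 kcal/mol too large. Going from one member to the other, the barrier in electronic energy above the separated molecules at ωB97M-V/def2-TZVP//B3LYP-D3(BJ)/def2-SVP in the gas phase of the methylsulfonyl member lies 2.3 kcal/mol below that of the methyl member.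

What do the two transition states look like? The bond orders are of Wiberg's kind, in the IAO basis and the charges are IAO charges, at B3LYP-D3(BJ)/def2-SVP. The transition state is early in both members. The group stands on C8. The bond to ask about now is N4-C8, the one that ends on that carbon. N4-C8 at the transition state of the methyl member, 2.18 Å, is shorter than that bond at the transition state of the methylsulfonyl member, 2.22 Å. Now go to the other end of the alkene, to the bond forming at C7. N9-C7 at the transition state of the methyl member, 2.19 Å, is longer than that bond at the transition state of the methylsulfonyl member, 2.09 Å. How do the two bonds stand inside each member? N9-C7 at the transition state of the methyl member, 2.19 Å, and N4-C8, 2.18 Å, are about the same, and N4-C8 at the transition state of the methylsulfonyl member, 2.22 Å, is longer than N9-C7, 2.09 Å.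

And the charges? Start again at C8, where the group sits. The charge on C8 at the transition state of the methyl member, 0.04 e, is more positive than that at the transition state of the methylsulfonyl member, -0.22 e. On N9, the substituted end of the azide, the charge on N9 at the transition state of the methylsulfonyl member, -0.18 e, is more positive than that at the transition state of the methyl member, -0.22 e. On N4, the other end of the azide, the charge on N4 at the transition state of the methyl member, -0.15 e, and that at the transition state of the methylsulfonyl member, -0.15 e, are about the same.

Where does the step end? The reaction energy in electronic energy between the separate, relaxed molecules of the two sides at ωB97M-V/def2-TZVP//B3LYP-D3(BJ)/def2-SVP in the gas phase for the methyl member, -35.1 kcal/mol, is lower than that for the methylsulfonyl member, -33.5 kcal/mol.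

Does the N9-C7 distance at the transition state go along with the barrier?

In this pair the lower barrier in electronic energy above the separated molecules at ωB97M-V/def2-TZVP//B3LYP-D3(BJ)/def2-SVP in the gas phase goes with the shorter N9-C7 distance at the transition state.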